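Question: which number is "the barrier" of the step `O=[N+]([O-])/[CH:6]=[CH:5]/[CH:9]=[CH2:8].C[C:2](C(=O)C(F)(F)F)=[CH2:4]>>C[C@@:2]1(C(=O)C(F)(F)F)[CH2:8][CH:9]=[CH:5][C@@H:6]([N+](=O)[O-])[CH2:4]1`?

Two bonds have to be made, C8-C2 and C6-C4, and neither partner has to lose a bond outright. C8-C9, C5-C6 and C2-C4 each drop to a single bond, and C9-C5 rises to a double bond. The product therefore holds a ring of six atoms, with the nitro group on C6 and both the methyl and trifluoroacetyl groups on C2. The step drawn here, read from left to right, is a Diels-Alder reaction. The transition state in the calculation is exo, with the trifluoroacetyl carbonyl group s-cis to the C2-C4 double bond.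

How high is this saddle point, and what becomes of that height as the kind of energy changes? For the figures that open the answer, unless something else is named, barriers are counted from the separated molecules and given in electronic energy, in the gas phase, at ωB97M-V/def2-TZVP//B3LYP-D3(BJ)/def2-SVP. The calculation gives a 17.8 kcal/mol barrier at ωB97M-V/def2-TZVP//B3LYP-D3(BJ)/def2-SVP in the gas phase, in electronic energy, above the separated molecules.

Zero-point energy is the first term to bring in, and with it the step has a 19.6 kcal/mol barrier at ωB97M-V/def2-TZVP//B3LYP-D3(BJ)/def2-SVP in the gas phase, in electronic energy with zero-point energy, above the separated molecules. Enthalpy is the next kind of energy, and there the step has an 18.8 kcal/mol barrier at ωB97M-V/def2-TZVP//B3LYP-D3(BJ)/def2-SVP in the gas phase, in enthalpy, above the separated molecules. Free energy comes after that, as a 33.5 kcal/mol barrier at ωB97M-V/def2-TZVP//B3LYP-D3(BJ)/def2-SVP in the gas phase, in free energy (harmonic, 1 atm), above the separated molecules. The same passage can also be stated at the level of the geometry: going from electronic energy to free energy (harmonic, 1 atm) at B3LYP-D3(BJ)/def2-SVP in the gas phase raises the barrier, counted from the separated molecules, by 15.7 kcal/mol.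

The harmonic treatment is open to one refinement. The treatment of low modes after Grimme gives each vibration an entropy between that of a harmonic oscillator and that of a free rotor, closer to the rotor the softer the vibration, while zero-point energy and enthalpy stay harmonic. Applied to this saddle point, it gives a 34.2 kcal/mol barrier at ωB97M-V/def2-TZVP//B3LYP-D3(BJ)/def2-SVP in the gas phase, in free energy (low modes after Grimme, 1 atm), above the separated molecules.

The standard state is the remaining choice. Switching it gives a 31.6 kcal/mol barrier at ωB97M-V/def2-TZVP//B3LYP-D3(BJ)/def2-SVP in the gas phase, in free energy (harmonic, 1 M), above the separated molecules. With the low modes treated as just described, the counterpart is a 32.3 kcal/mol barrier at ωB97M-V/def2-TZVP//B3LYP-D3(BJ)/def2-SVP in the gas phase, in free energy (low modes after Grimme, 1 M), above the separated molecules.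

Where does the step lead? The step shows a -35.0 kcal/mol reaction energy at B3LYP-D3(BJ)/def2-SVP in the gas phase, in electronic energy, between the minima at the two ends of the path. It also shows a -40.2 kcal/mol reaction energy at ωB97M-V/def2-TZVP//B3LYP-D3(BJ)/def2-SVP in the gas phase, in electronic energy, between the minima at the two ends of the path.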